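`C/[C:2](C1CCCC1)=[S+:7]\[O-:5].FC(F)(F)[C:8]#[CH:9]>>C[C@:2]1(C2CCCC2)[S:7][O:5][CH:9]=[C:8]1C(F)(F)F`

`CC(C)C/[C:2](C)=[S+:7]/[O-:5].FC(F)(F)[C:8]#[CH:9]>>CC(C)C[C@@:2]1(C)[S:7][O:5][CH:9]=[C:8]1C(F)(F)F`

As drawn, from left to right, either reaction is a 1,3-dipolar cycloaddition of a sulfine (a thiocarbonyl oxide) to an alkyne.

Both reactions use the same alkyne, and both sulfines react through the same three-atom unit: C2 doubly bonded to S7, with O5 on S7. As drawn, S7 carries a formal plus charge and O5 a formal minus charge. The alkyne is a terminal one: C9 bears a hydrogen and C8 bears a trifluoromethyl group. Each sulfine also has a methyl group on C2. Two bonds form, C2-C8 and O5-C9, and the drawing marks none as breaking. C2-S7 drops to a single bond. C8-C9 is a triple bond in the alkyne and a double bond in the product.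

The one group that is changed is the second carbon substituent on C2. The cyclopentyl member has a cyclopentyl ring there, joined through one of its ring carbons. The isobutyl member has an isobutyl group there, joined through its methylene end. This group sits directly on C2, an atom that gains a bond.

The products are neutral five-membered rings, running C2, S7, O5, C9, C8 and back to C2. In each, C2 carries S7, C8, the methyl group and the changed group, and the trifluoromethyl group is on C8.

No structure is optimised anew for the other kind of energy: geometries and harmonic frequencies are those of B3LYP-D3(BJ)/def2-SVP; the barriers are told at B3LYP-D3(BJ)/def2-SVP, in the gas phase, all of them; the two barriers have one kind of zero: the separated molecules; which barrier is the lower is said only for gaps over 1.0 kcal/mol; zero-point-corrected means that the zero-point energy of the harmonic vibrations is added to the electronic energy.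

The cyclopentyl member's barrier stands at 6.2 kcal/mol and the isobutyl member's at 8.2 kcal/mol in electronic energy: the two lie 2.0 kcal/mol apart, and the cyclopentyl member has the lower barrier.

In the zero-point-corrected energy one finds a barrier of 7.3 kcal/mol for the cyclopentyl member and of 9.4 kcal/mol for the isobutyl member, a gap of 2.1 kcal/mol with the cyclopentyl member as the lower.

The barriers move by +1.1 kcal/mol for the cyclopentyl member and by +1.2 kcal/mol for the isobutyl member between electronic energy and the zero-point-corrected energy: the gap (the isobutyl member's barrier less the cyclopentyl member's) goes from +2.0 kcal/mol to +2.1 kcal/mol and so moves by 0.1 kcal/mol.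

Taking the counted pairs of the class together, 562 pairs of 457 reactions, a gap moves by 0.1 kcal/mol in the median where a barrier moves by 1.0 kcal/mol (sizes alone), and by 0.3 kcal/mol or less in eight pairs of ten; where the gap is called in electronic energy, in 276 pairs, the order holds in the zero-point-corrected energy in 256, turns in none and is too close to call in 20; the count holds this pair too.

Should a further pair of this class come up, carry the gap over from electronic energy to the zero-point-corrected energy unchanged and allow 0.3 kcal/mol, which covers eight cases of ten; a barrier by itself moves by 1.0 kcal/mol in the median, at least twice as far as a gap (0.1 kcal/mol); how true the harmonic treatment is lies outside these numbers.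

This pair's own move of the gap, 0.1 kcal/mol, lies within the 0.3 kcal/mol of eight in ten; the cyclopentyl member has the lower barrier in electronic energy and in the zero-point-corrected energy alike: the order holds.

How often such an estimate holds was counted on some computed cases of the class; for further cases it may hold less often.

Oxidised sulfur needs a larger basis than def2-SVP. B3LYP-D3(BJ)/def2-SVP puts the electronic barriers too low: on the same geometries ωB97M-V/def2-TZVP gives 17.2 kcal/mol for the cyclopentyl member and 19.1 kcal/mol for the isobutyl member.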